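Question: for the step `COC(=O)[C:3]1=[C:5](C(=O)OC)[CH2:6][S:7](=O)(=O)[CH2:2]1>>COC(=O)[C:3]([C:5](C(=O)OC)=[CH2:6])=[CH2:2].O=[S:7]=O`, which bonds change, what stands at the reacting atoms, and how does the computed barrier of this step stand in its class?

The bonds to be broken are C6-S7 and C2-S7. The step drawn here, read from left to right, is a cheletropic loss of sulfur dioxide from a 3-sulfolene to a diene. The reactant is a five-membered ring of S7, C2, C3, C5 and C6. S7 carries two oxygens, each by a double bond, and stands between the methylene carbons C2 and C6. C3 and C5 are joined by the ring's double bond, and each of them bears a methyl ester group through the ester's carbonyl carbon. The drawing has no bond to be made. Breaking the two bonds to S7 opens the ring and gives two molecules. One is sulfur dioxide, in which S7 keeps only its two oxygens. The other is an open-chain diene with the four carbons C2, C3, C5 and C6 in a row. C3-C2 rises to a double bond, C6-C5 rises to a double bond, and C3-C5 drops to a single bond. C2 and C6 end up as the methylene ends of the diene, and the two ester groups stand on its inner carbons C3 and C5.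

Each barrier stands above the reactant at its lowest located minimum; every barrier here is an electronic energy at B3LYP-D3(BJ)/def2-SVP; no structure was relaxed in a solvent model: each such model acts on the gas-phase geometries as they are. For this step the calculation gives a barrier of 21.3 kcal/mol in the gas phase and of 22.0 kcal/mol in a conductor-like polarizable continuum model of toluene, a shift of +0.7 kcal/mol with the change of medium. In the class as counted, 494 steps, the shift of the barrier has +0.7 kcal/mol as its median and +0.1 kcal/mol to +1.2 kcal/mol as the span of eight in ten; this step, itself counted, lies within that span. When a further step of the class is taken up, the barrier in the gas phase plus 0.7 kcal/mol serves as the estimate of the one in the conductor-like model of toluene; that estimate has a margin of 0.6 kcal/mol, the farthest that the span runs from its median; no error of a continuum model is in that margin, only the spread of the shift; at 0.6 kcal/mol the margin is over half of the median's 0.7 kcal/mol: the rule says which way the barrier shifts rather than how far. For the step at hand, 21.3 kcal/mol plus 0.7 kcal/mol gives 22.0 kcal/mol, the very value computed in the conductor-like model of toluene, to the tenth; had nothing been added, 0.7 kcal/mol would lie between the two. On the same geometries the more reliable ωB97M-V/def2-TZVP gives this step a gas-phase barrier of 35.1 kcal/mol.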